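`Cl/[CH:5]=[CH:8]/[CH:7]=[CH2:3].CO[C:1]1=[CH:2]CCC1=O>>CO[C@@:1]12C(=O)CC[C@@H:2]1[C@@H:5](Cl)[CH:8]=[CH:7][CH2:3]2`

`Cl/[CH:5]=[CH:8]/[CH:7]=[CH2:3].C[C:1]1=[CH:2]CCC1=O>>C[C@:1]12C(=O)CC[C@H:2]1[C@H:5](Cl)[CH:8]=[CH:7][CH2:3]2`

The two reactions drawn here belong to one class: read from left to right, each is a Diels-Alder reaction.

Both reactions use the same diene, a four-carbon chain with a chlorine at one end: C5 bears the chlorine and is double-bonded to C8, C8 is joined to C7, and C7 is double-bonded to the methylene end, C3. Both also use a cyclopentenone as the other partner, a five-membered ring with a ketone and a ring double bond between C1 and C2. C1 stands beside the carbonyl carbon, and C2 bears a hydrogen. Two bonds form, C3-C1 and C5-C2, and no two atoms come apart. C1-C2, C3-C7 and C8-C5 each drop to a single bond, and C7-C8 rises to a double bond. The one change lies on C1: the methoxy member has a methoxy group there, attached through its oxygen, and the methyl member has a methyl group. This group stands directly on an atom that gains a new bond. Each product is a fused bicyclic ketone: a new six-membered ring of C1, C2, C5, C8, C7 and C3, with its double bond at C7-C8, shares the C1-C2 edge with the five-membered ring. The chlorine stays on C5, beside C2. C1 ends up with no hydrogen, its four neighbours being the changed group, the carbonyl carbon, C2 and C3.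

Both media are asked on one set of geometries, optimised in the gas phase; all barriers here are electronic energies from one level, B3LYP-D3(BJ)/def2-SVP; two barriers that lie 1.0 kcal/mol or less apart count as too close to call; both members' barriers are counted from the separated molecules. The members are compared by their exo transition states, and the endo ones are left out.

In the gas phase, the methoxy member has a barrier of 13.3 kcal/mol and the methyl member one of 15.6 kcal/mol: the methoxy member has the lower one, by 2.3 kcal/mol.

In a conductor-like polarizable continuum model of toluene one finds a barrier of 14.5 kcal/mol for the methoxy member and of 15.9 kcal/mol for the methyl member; the methoxy member's is the lower by 1.4 kcal/mol.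

With the change of medium the methoxy member's barrier moves by +1.2 kcal/mol and the methyl member's by +0.3 kcal/mol; the methyl member's barrier less the methoxy member's makes a gap of +2.3 kcal/mol before the change and of +1.4 kcal/mol after, a move of 0.9 kcal/mol.

Among 3,493 counted pairs that 3,736 reactions of the class form, 0.4 kcal/mol is the median size of a barrier's move and 0.2 kcal/mol that of a gap's; eight of ten gaps move by 0.5 kcal/mol or less; counted over the 2,041 pairs whose gap is called in the gas phase: the same order in the conductor-like model of toluene in 1,891, the other order in none, too close to call in 150; this pair is among those counted.

As for a further pair of this class, the gap in the conductor-like model of toluene is usually found within 0.5 kcal/mol of the gap in the gas phase; a single barrier is another matter: its median move, 0.4 kcal/mol, is at least twice the gap's, 0.2 kcal/mol; what is counted is how the change of medium carries through a pair, not the error of the continuum model.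

The gap of this pair moves by 0.9 kcal/mol, which lies beyond the 0.5 kcal/mol of eight in ten; the order of the two holds, with the methoxy member the lower in the gas phase as in the conductor-like model of toluene.

How often such an estimate holds was counted on some computed cases of the class; for further cases it may hold less often.

The gas-phase barriers are better taken from ωB97M-V/def2-TZVP, which on the same geometries gives 21.4 kcal/mol for the methoxy member and 22.0 kcal/mol for the methyl member. By those values the two barriers are too close to rank. In toluene, by the same solvent shifts as above, they become 22.6 kcal/mol for the methoxy member and 22.3 kcal/mol for the methyl member, so there the two barriers are too close to rank.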